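`FC(F)(F)[C:3]1=[C:6](C(F)(F)F)[C@:1]2(c3ccc(Br)cc3)O[C@H:4]1[CH:8]=[CH:2]2`

The bridgehead carbon C1 carries a bromophenyl group and is bonded to C6, C2 and the bridging oxygen. The second bridgehead, C4, carries a hydrogen and is bonded to C3, C8 and the same oxygen. C3 and C6 are joined by a double bond and each bears a trifluoromethyl group, so each bridgehead has a substituted alkene carbon beside it. C2 and C8, joined by the second double bond, bear one hydrogen each. The step as drawn is `FC(F)(F)[C:3]1=[C:6](C(F)(F)F)[C@:1]2(c3ccc(Br)cc3)O[C@H:4]1[CH:8]=[CH:2]2>>FC(F)(F)[c:3]1[c:6](C(F)(F)F)[c:1](-c2ccc(Br)cc2)o[cH:4]1.[CH:2]#[CH:8]`.

What ring system does the reactant have? The carbons C1, C6, C3, C4, C8 and C2 form a six-membered ring, and the oxygen spans C1 and C4 across it. This bridge divides the skeleton into two five-membered rings that share C1, C4 and the oxygen.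

Which part leaves? The two-carbon fragment made of C2 and C8 is tied to the rest through C1-C2 and C4-C8 alone. Both of these bonds break in the same step, and no new bond forms. C8-C2 rises to a triple bond, so the fragment leaves as acetylene.

What remains? C1, C6, C3, C4 and the oxygen stay in one five-membered ring, now a furan. C1-C6 and C3-C4 each rise to a double bond, and C6-C3 drops to a single bond. The oxygen keeps both its bonds to carbon.

Do the two breaking bonds have the same surroundings? C1-C2 starts from the bridgehead with the bromophenyl group, and C4-C8 starts from the bridgehead with the hydrogen. The trifluoromethyl carbons and the bromophenyl ring bear no labels, and none of their bonds changes.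

How high is the saddle point between the bicyclic reactant and the two products?

No structure was relaxed in a solvent: each number there rests on single points at the gas-phase geometries and is set against the gas phase; energies are electronic, at B3LYP-D3(BJ)/def2-SVP, the barrier counted from the minimum at the reactant end of the path; 0.5 kcal/mol or less counts as about the same. The calculation gives a barrier of 33.9 kcal/mol in the gas phase for this cleavage. The conductor-like model raises the barrier by 0.2 kcal/mol in acetonitrile and raises it by 0.1 kcal/mol in toluene: both count as about the same as in the gas phase. SMD raises the barrier by 1.1 kcal/mol in acetonitrile and raises it by 1.1 kcal/mol in toluene. For toluene SMD leaves the barrier 1.0 kcal/mol above the conductor-like model's, the larger of the two gaps between the models.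

By charge is meant the IAO charge. The labelled atoms are the bridgeheads C1 and C4, the substituted alkene carbons C3 and C6 and the unsubstituted alkene carbons C2 and C8: C1-C2 and C4-C8 break, C1-C6 and C3-C4 rise to double bonds, C8-C2 rises to a triple bond and C6-C3 drops to a single bond. At the transition state the labelled atoms bear 0.15 e more charge, signs aside, than at the reactant end of the path. In every 100 steps computed alike whose labelled atoms bear over 0.10 e more charge, signs aside, at the transition state, acetonitrile in the conductor-like model lowers the barrier in 62, raises it in 17 and leaves it about the same in 21: this step belongs to the 21 with about the same barrier; in SMD acetonitrile raises this step's barrier.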